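`CC(C)O[C@@H:3]1[C:4](C)=[CH:6][S:1]1>>CC(C)O/[CH:3]=[C:4](\C)[CH:6]=[S:1]`

`C[C:4]1=[CH:6][S:1][C@H:3]1F>>C/[C:4]([CH:6]=[S:1])=[CH:3]\F`

The two reactions drawn here belong to one class: read from left to right, each is a four-electron ring opening of a 2H-thiete.

A single change separates the two structures: the isopropoxy member carries an isopropoxy group where the fluoro member carries a fluorine atom. Each reactant is a four-membered ring of one sulfur and three carbon atoms, with a methyl group on one ring carbon. The ring double bond is C6-C4, and S1 is joined to C6 and C3. In both reactions S1-C3 breaks and the ring opens; no new bond forms between atoms that were apart. S1-C6 rises to a double bond, C4-C3 rises to a double bond, and C6-C4 drops to a single bond. The changed group stands on C3, an atom of the breaking bond, and the isopropoxy group is attached there through its oxygen. The methyl group stands on C4, next to C3, in both members. Each product is an open chain: C6 ends in the sulfur as a thioaldehyde, C4 links C6 to C3, and C3 keeps its group as one end of an alkene.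

Every barrier below is an electronic energy in the gas phase; gaps of 1.0 kcal/mol or less are left uncalled; for either member a barrier is the height above the reactant at its lowest located minimum; both levels use one set of geometries, optimised at B3LYP-D3(BJ)/def2-SVP. The barriers at B3LYP-D3(BJ)/def2-SVP are 8.8 kcal/mol for the isopropoxy member and 16.3 kcal/mol for the fluoro member: the two lie 7.5 kcal/mol apart, and the isopropoxy member has the lower barrier. At B3LYP-D3(BJ)/def2-TZVP the barrier is 9.1 kcal/mol for the isopropoxy member and 17.4 kcal/mol for the fluoro member, a gap of 8.3 kcal/mol with the isopropoxy member as the lower. The barriers move by +0.3 kcal/mol for the isopropoxy member and by +1.1 kcal/mol for the fluoro member between B3LYP-D3(BJ)/def2-SVP and B3LYP-D3(BJ)/def2-TZVP; the fluoro member's barrier less the isopropoxy member's makes a gap of +7.5 kcal/mol before the change and of +8.3 kcal/mol after, a move of 0.8 kcal/mol. For the 54 pairs counted in this class, which 45 reactions make up, 0.3 kcal/mol is the median size of a barrier's move and 0.3 kcal/mol that of a gap's; eight of ten gaps move by 0.6 kcal/mol or less; counted over the 37 pairs whose gap is called at B3LYP-D3(BJ)/def2-SVP: the same order at B3LYP-D3(BJ)/def2-TZVP in 34, the other order in none, too close to call in 3; this pair is one of those counted. For a further pair of this class, the gap at B3LYP-D3(BJ)/def2-TZVP is estimated as the gap at B3LYP-D3(BJ)/def2-SVP, plus or minus 0.6 kcal/mol in eight cases of ten; the barriers themselves move no further in this class: 0.3 kcal/mol in the median against 0.3 kcal/mol; these numbers leave aside how near either level comes to the truth. The gap of this pair moves by 0.8 kcal/mol, which lies beyond the 0.6 kcal/mol that covers eight cases of ten; the isopropoxy member has the lower barrier at B3LYP-D3(BJ)/def2-SVP and at B3LYP-D3(BJ)/def2-TZVP alike: the order holds.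

How often such an estimate holds was counted on some computed cases of the class; for further cases it may hold less often.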